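`COC[C:4]#[C:2][CH2:3][B:9]1OCCO1.FC(F)(F)[CH:6]=[O:5]`

We have three bonds to settle on this board: C4-C6 and B9-O5 have to be made, and C3-B9 has to be broken. Let us write the step out in full: `COC[C:4]#[C:2][CH2:3][B:9]1OCCO1.FC(F)(F)[CH:6]=[O:5]>>COC[C:4](=[C:2]=[CH2:3])[C@H:6](C(F)(F)F)[O:5][B:9]1OCCO1`. The step drawn here, read from left to right, is a propargylboration of an aldehyde, in which the far end of the triple bond takes the carbonyl carbon over a ring of six.

Now we read the drawing slowly. On the left, B9 sits in a five-membered ring between two ring oxygens, and its third bond runs to the methylene carbon C3. C3 is joined to C2, and C2 is joined by the triple bond to C4, which carries the methoxymethyl group. In the partner, C6 bears a hydrogen and the trifluoromethyl group and is double-bonded to O5.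

On the right, O5 bridges C6 and B9, and the boron ring is still there. C6 now carries C4 and is a stereocentre. C3 is a terminal methylene, double-bonded to C2, and C2 is double-bonded to C4. O5-C6 drops to a single bond and C2-C3 rises to a double bond. C4-C2 is drawn triple on the left and double on the right. If we trace the reacting atoms, we walk from C3 to C2 to C4 to C6 to O5 to B9 and back to C3.

We need a common footing for the numbers. Unless something else is named, barriers are counted from the complex of the two partners and given in electronic energy, in the gas phase, at B3LYP-D3(BJ)/def2-SVP. For the bonds, by bond order is meant the Wiberg bond order in the IAO basis, by charge the IAO charge.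

We keep our eyes on three pairs of atoms: C4 and C6, B9 and O5, C3 and B9. 2% into the stretch of the path in which the bonds change, the electronic energy at B3LYP-D3(BJ)/def2-SVP in the gas phase stands at 5.7 kcal/mol above the complex of the two partners; C4-C6 is 2.89 Å long (bond order 0.03), B9-O5 is 2.20 Å long (0.15), C3-B9 is 1.59 Å long (0.91).

Where does the transition state lie? The transition state comes at 50% of the stretch of the path in which the bonds change.

How high does it stand? Our calculation gives a barrier of 12.2 kcal/mol in electronic energy above the complex of the two partners at B3LYP-D3(BJ)/def2-SVP in the gas phase. Beside it we set a barrier of 14.0 kcal/mol in electronic energy above the complex of the two partners at ωB97M-V/def2-TZVP//B3LYP-D3(BJ)/def2-SVP in the gas phase.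

How far have the three bonds moved by then? The three forming and breaking bonds have made 36% of their change in bond order at the transition state, on average: by that measure (under 40% early, over 60% late) it is early; where it lies on the way, in per cent of the stretch, is another measure.

Which has come further there, B9-O5 or C4-C6? At the transition state, C4-C6 is less advanced than B9-O5.

And B9-O5 against C3-B9? At the transition state, C3-B9 is less advanced than B9-O5.

Do B9-O5 and C3-B9 change together or one after the other? Along the path B9-O5 changes before C3-B9.

Where along the stretch does each of these two reach the middle of its change? B9-O5 reaches half of its change at 41% of the stretch of the path in which the bonds change, and C3-B9 reaches half of its change at 67% of that stretch.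

The path runs in two stages through a single transition state, with no minimum between them.

Now we return to C3-B9, with C4-C6 and B9-O5 beside it. 76% into the stretch of the path in which the bonds change, the electronic energy at B3LYP-D3(BJ)/def2-SVP in the gas phase stands at 1.5 kcal/mol below the complex of the two partners; C4-C6 is 1.77 Å long (bond order 0.75), B9-O5 is 1.43 Å long (0.93), C3-B9 is 1.98 Å long (0.32).

At 76% of that stretch the path is not yet at its end: the energy there lies 38.9 kcal/mol above the minimum at the product end of the path. The step has a reaction energy of -40.4 kcal/mol in electronic energy between the minima at the two ends of the path at B3LYP-D3(BJ)/def2-SVP in the gas phase.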